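The bonds to watch in `N#CC[C:9](CC#N)([SiH3:2])[C:6]#[N:4]>>N#CC[C:9](CC#N)=[C:6]=[N:4][SiH3:2]` are Si2-C9 and Si2-N4. Si2-C9 breaks and Si2-N4 forms, so the silyl group leaves C9 and ends up on N4. C9 holds that silyl group, the cyano carbon C6 and two cyanomethyl arms, and both arms come through the step as drawn. C9-C6 rises to a double bond. C6-N4 is drawn triple on the one side and double on the other. Silicon therefore travels along a chain of three atoms, from C9 across C6 to N4. The step drawn here, read from left to right, is a 1,3 shift of silicon from carbon to nitrogen in alpha-silyl nitriles.

A practical chemist wants one number from this: how high is the climb? Which of the numbers that go by the name of barrier is the one to quote, and how far do they move when the kind of energy, the level or the medium is varied?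

Start from the bare electronic energy. What follows is electronic energy at ωB97M-V/def2-TZVP on geometries from B3LYP-D3(BJ)/def2-SVP in the gas phase, with each barrier counted from the reactant at its lowest located minimum, wherever nothing else is named. On that convention the step needs a 48.5 kcal/mol barrier at ωB97M-V/def2-TZVP//B3LYP-D3(BJ)/def2-SVP in the gas phase, in electronic energy, above the reactant at its lowest located minimum. Next comes a 47.5 kcal/mol barrier at ωB97M-V/def2-TZVP//B3LYP-D3(BJ)/def2-SVP in the gas phase, in electronic energy with zero-point energy, above the reactant at its lowest located minimum. Enthalpy is the following stop on the way, and there the step has a 47.3 kcal/mol barrier at ωB97M-V/def2-TZVP//B3LYP-D3(BJ)/def2-SVP in the gas phase, in enthalpy, above the reactant at its lowest located minimum. Free energy in its harmonic form shows a 46.9 kcal/mol barrier at ωB97M-V/def2-TZVP//B3LYP-D3(BJ)/def2-SVP in the gas phase, in free energy (harmonic, 1 atm), above the reactant at its lowest located minimum. Treating the low modes after Grimme brings a 47.4 kcal/mol barrier at ωB97M-V/def2-TZVP//B3LYP-D3(BJ)/def2-SVP in the gas phase, in free energy (low modes after Grimme, 1 atm), above the reactant at its lowest located minimum. The standard state of a free energy is the reference concentration assigned to each dissolved species when the number is quoted. On the molar reference, the harmonic form shows a 46.9 kcal/mol barrier at ωB97M-V/def2-TZVP//B3LYP-D3(BJ)/def2-SVP in the gas phase, in free energy (harmonic, 1 M), above the reactant at its lowest located minimum. The low-mode form on the same reference shows a 47.4 kcal/mol barrier at ωB97M-V/def2-TZVP//B3LYP-D3(BJ)/def2-SVP in the gas phase, in free energy (low modes after Grimme, 1 M), above the reactant at its lowest located minimum.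

Now keep the geometries as they are and change only the method used for the energy. What does each method give? With the saddle point and the minima on both sides kept as optimised at B3LYP-D3(BJ)/def2-SVP, the barrier in electronic energy above the reactant at its lowest located minimum in the gas phase comes to 50.4 kcal/mol at B3LYP-D3(BJ)/def2-SVP, 47.1 kcal/mol at M06-2X/def2-TZVP, 45.8 kcal/mol at PBE0-D3(BJ)/def2-TZVP, 52.0 kcal/mol at ωB97X-D/6-311+G(d,p) and 48.5 kcal/mol at ωB97M-V/def2-TZVP. Set each against the geometry's own level. For the first comparison, from B3LYP-D3(BJ)/def2-SVP to M06-2X/def2-TZVP//B3LYP-D3(BJ)/def2-SVP the barrier, counted from the reactant at its lowest located minimum, falls by 3.3 kcal/mol; both barriers are in electronic energy in the gas phase. For the second, from B3LYP-D3(BJ)/def2-SVP to PBE0-D3(BJ)/def2-TZVP//B3LYP-D3(BJ)/def2-SVP the barrier, counted from the reactant at its lowest located minimum, falls by 4.6 kcal/mol; both barriers are in electronic energy in the gas phase. For the third, from B3LYP-D3(BJ)/def2-SVP to ωB97X-D/6-311+G(d,p)//B3LYP-D3(BJ)/def2-SVP the barrier, counted from the reactant at its lowest located minimum, rises by 1.6 kcal/mol; both barriers are in electronic energy in the gas phase.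

Solvent comes last, and the calculation tries it four ways. The barrier, counted from the reactant at its lowest located minimum, moves by 0.8 kcal/mol on the way from the gas phase into a conductor-like polarizable continuum model of acetonitrile, at B3LYP-D3(BJ)/def2-SVP, in electronic energy: the two values count as about the same. Next, the barrier, counted from the reactant at its lowest located minimum, moves by 0.7 kcal/mol on the way from the gas phase into the SMD (solvation model based on density) continuum model of acetonitrile, at B3LYP-D3(BJ)/def2-SVP, in electronic energy: the two values count as about the same. In the third case, the barrier, counted from the reactant at its lowest located minimum, moves by 0.4 kcal/mol on the way from the gas phase into a conductor-like polarizable continuum model of toluene, at B3LYP-D3(BJ)/def2-SVP, in electronic energy: the two values count as about the same. In the fourth case, the barrier, counted from the reactant at its lowest located minimum, moves by 0.1 kcal/mol on the way from the gas phase into the SMD (solvation model based on density) continuum model of toluene, at B3LYP-D3(BJ)/def2-SVP, in electronic energy: the two values count as about the same.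

Where does the step lead once the silicon sits on N4? The calculation ends on a reaction energy of 2.5 kcal/mol at B3LYP-D3(BJ)/def2-SVP in the gas phase, in electronic energy, between the minima at the two ends of the path. The step shows a reaction energy of 4.8 kcal/mol at ωB97M-V/def2-TZVP//B3LYP-D3(BJ)/def2-SVP in the gas phase, in electronic energy, between the minima at the two ends of the path.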